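Acetyl member: `C/[N+:10]([CH2-:9])=[CH:8]/[C:6](C)=[O:3].C[C:4]#[CH:1]>>C[N:10]1[CH2:9][CH:1]=[C:4](C)[C@H:8]1[C:6](C)=[O:3]`

Cyano member: `C/[N+:10]([CH2-:9])=[CH:8]/C#N.C[C:4]#[CH:1]>>C[N:10]1[CH2:9][CH:1]=[C:4](C)[C@@H:8]1C#N`

Taken from left to right as drawn, the one reaction is a 1,3-dipolar cycloaddition of an azomethine ylide to an alkyne and so is the other.

Both reactions have the same alkyne on the left-hand side, with a methyl group on C4 and a hydrogen on C1. Both also have the same azomethine ylide frame: a methylene end C9 with a formal negative charge is joined to N10, which has a formal positive charge and a methyl group, and N10 is double-bonded to C8. The right-hand side of each reaction is one neutral molecule, a five-membered ring of the atoms N10, C9, C1, C4 and C8. This ring has two bonds that the left-hand side lacks, C8-C4 and C9-C1, each joining the two partners. C4-C1, a triple bond on the left, is a double bond in the ring. The nitrogen-carbon double bond of the ylide is gone, and the ring nitrogen has three single bonds. The one group that is changed is bonded directly to C8, an atom whose bonds change: the acetyl group, through its carbonyl carbon C6, in the acetyl member, and the cyano group in the cyano member. On the left-hand side, C8 is the ylide carbon double-bonded to N10; on the right-hand side, it is the ring carbon between N10 and C4.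

Neither the kind of energy nor the level changes: each number is an electronic reaction energy at B3LYP-D3(BJ)/def2-SVP; reactants and products keep their gas-phase structures, and the solvent model is applied to these in a single-point calculation; both reaction energies are defined alike: the difference between the separate, relaxed molecules of the two sides, with the left-hand side subtracted; reaction energies are ranked with their signs, the more negative being the lower, and not ranked at 1.0 kcal/mol or less apart.

In the gas phase, -68.1 kcal/mol is computed as the reaction energy of the acetyl member, -72.5 kcal/mol as that of the cyano member: a difference of 4.4 kcal/mol, and the cyano member lies lower.

The reaction energies in a conductor-like polarizable continuum model of acetonitrile are -61.8 kcal/mol (the acetyl member) and -65.8 kcal/mol (the cyano member), so that the cyano member lies 4.0 kcal/mol lower.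

The difference, the cyano member's reaction energy less the acetyl member's, is itself a reaction energy: that of a formal exchange, the cyano member's reaction run forwards and the acetyl member's run backwards.

The step from the gas phase to the conductor-like model of acetonitrile changes the reaction energy of the acetyl member by +6.3 kcal/mol and that of the cyano member by +6.7 kcal/mol; that takes the difference from -4.4 kcal/mol to -4.0 kcal/mol: a change of 0.4 kcal/mol.

The count for this class covers 545 pairs built from 374 reactions: a reaction energy shifts by 4.2 kcal/mol in the median, a difference by 0.8 kcal/mol (sizes only); eight in ten differences change by 1.5 kcal/mol at most; a lower member can be named in the gas phase in 468 pairs: in the conductor-like model of acetonitrile the same member is lower in 444, the other in none, and the call is too close in 24; this pair was itself counted.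

For a pair of the class that was not counted, carry the difference in the gas phase over unchanged; eight times out of ten the difference in the conductor-like model of acetonitrile lies within 1.5 kcal/mol of that; the lower member stays the lower in 444 of 468 pairs that can be ranked; the 0.8 kcal/mol of a difference compares with 4.2 kcal/mol for a reaction energy on its own: at least double; what is measured is the change of medium, not the error of the continuum model.

In this pair the difference changes by 0.4 kcal/mol, within the rule's 1.5 kcal/mol; in the gas phase as in the conductor-like model of acetonitrile, the lower reaction energy belongs to the cyano member.

How often such an estimate holds was counted on some computed cases of the class; for further cases it may hold less often.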